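`C/[N:1]=[CH:7]/[CH:3]=[N+:2]=[N-:8]>>C[n:1]1[cH:7][cH:3][n:2][n:8]1`

`C/[N:1]=[CH:7]/[C:3](C(F)(F)F)=[N+:2]=[N-:8]>>C[n:1]1[cH:7][c:3](C(F)(F)F)[n:2][n:8]1`

Taken from left to right as drawn, the one reaction is a ring closure of an alpha-diazoimine to a 1,2,3-triazole and so is the other.

The hydrogen member and the trifluoromethyl member share one reacting skeleton and one set of labels: the five atoms N1, C7, C3, N2 and N8, with a methyl group on N1. On the left-hand side of each reaction these atoms form an open chain. N1 is double-bonded to C7, C7 is single-bonded to C3, C3 is double-bonded to N2, and N2 is double-bonded to the terminal N8; N2 bears a formal positive charge and N8 a formal negative one. On the right-hand side the two ends of that chain are joined: N1-N8 forms as a new bond and closes a five-membered ring, and the formal charges are gone. No bond as drawn breaks. In a localised drawing of the ring, C7-C3 rises to a double bond, and N1-C7 and C3-N2 each drop to a single bond. The one group that is changed stands on C3: a hydrogen atom in the hydrogen member, a trifluoromethyl group in the trifluoromethyl member. On each side C3 lies between C7 and N2, as a chain atom on the left and a ring atom on the right. C3 is an end of C7-C3 and lies two bonds from each of N1 and N8.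

For both members the reaction energy is taken between the reactant and the product, each at its lowest located minimum, right-hand side less left-hand side; structures are not part of the comparison: reactants and products are the gas-phase ones in both media; the four reaction energies are electronic energies, computed at B3LYP-D3(BJ)/def2-SVP; reaction energies are ranked with their signs, the more negative being the lower, and not ranked at 1.0 kcal/mol or less apart. The reaction energies in the gas phase are -22.2 kcal/mol (the hydrogen member) and -23.7 kcal/mol (the trifluoromethyl member): a difference of 1.5 kcal/mol, and the trifluoromethyl member lies lower. Taken in a conductor-like polarizable continuum model of toluene, the reaction energy is -24.5 kcal/mol in the hydrogen member's case and -26.5 kcal/mol in the trifluoromethyl member's: a difference of 2.0 kcal/mol, and the trifluoromethyl member lies lower. Subtracting the hydrogen member's reaction energy from the trifluoromethyl member's gives the energy of a formal exchange: the trifluoromethyl member's reaction forwards, the hydrogen member's backwards. On going from the gas phase to the conductor-like model of toluene the reaction energy of the hydrogen member shifts by -2.3 kcal/mol, the one of the trifluoromethyl member by -2.8 kcal/mol; with its sign, the difference is -1.5 kcal/mol before and -2.0 kcal/mol after the change, 0.5 kcal/mol apart. For 31 pairs from 31 reactions of the class, a pair's difference changes by a median of 0.5 kcal/mol, against 2.3 kcal/mol for a reaction energy alone, both as sizes; in eight pairs out of ten the change is 0.8 kcal/mol or less; 23 pairs can be ranked in the gas phase, and in the conductor-like model of toluene the ranking is unchanged in 23, reversed in none and lost, as too close, in none; this pair was itself counted. For one more pair from the class, take the difference as it stands in the gas phase and use that value in the conductor-like model of toluene: eight pairs out of ten stay within 0.8 kcal/mol; the ranking is kept in 23 of 23 ranked pairs; one reaction energy alone shifts by 2.3 kcal/mol in the median, at least double the 0.5 kcal/mol of a difference; the counts compare one setting with the other and give no verdict on the continuum model. In this pair the difference changes by 0.5 kcal/mol, within the rule's 0.8 kcal/mol; and the trifluoromethyl member keeps the lower reaction energy from the gas phase to the conductor-like model of toluene.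

How often such an estimate holds was counted on some computed cases of the class; for further cases it may hold less often.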